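`CCC(C)(C)[C@@:8]1([Cl:3])[N:1]=[N:6]1`

Look at C8 in `CCC(C)(C)[C@@:8]1([Cl:3])[N:1]=[N:6]1`: what does it carry? It carries Cl3, the ring nitrogens N1 and N6, and a branched alkyl group whose attached carbon bears two methyl groups and an ethyl group. Here is the step as drawn: `CCC(C)(C)[C@@:8]1([Cl:3])[N:1]=[N:6]1>>CCC(C)(C)[C:8][Cl:3].[N:1]#[N:6]`. As drawn, from left to right, this step is a loss of dinitrogen from a diazirine to a carbene.

On the left you have one molecule, with a three-membered ring of C8, N1 and N6 and a double bond between N1 and N6. What stands on the right? You find two separate molecules. One is the carbene `CCC(C)(C)[C:8][Cl:3]`, in which C8 has two neighbours, Cl3 and the alkyl group. The other is dinitrogen, `[N:1]#[N:6]`, made of N1 and N6. What is new on the product side? N1-N6 rises to a triple bond, and no pair of atoms is newly joined. And what is gone? C8-N1 and C8-N6 break.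

By reaction energy is meant the difference between the separate, relaxed molecules of the two sides; electronic energies in the gas phase are used throughout; the geometries come from B3LYP-D3(BJ)/def2-SVP and stay the same at both levels. From B3LYP-D3(BJ)/def2-SVP to ωB97M-V/def2-TZVP this step's reaction energy goes from 17.0 kcal/mol to 10.7 kcal/mol: the reaction energy shifts by -6.3 kcal/mol. Within the class, over 107 counted steps, the shift has its median at -6.2 kcal/mol; -6.8 kcal/mol to -5.3 kcal/mol holds eight of ten; among those counted, this step lies inside that span. For a further step in this class, the reaction energy at ωB97M-V/def2-TZVP is estimated as the one at B3LYP-D3(BJ)/def2-SVP less 6.2 kcal/mol, allowing 0.9 kcal/mol, that span's farthest reach from its median; it is the shift's spread that the margin measures: how near either level comes to the true value is another matter. On this step: 17.0 kcal/mol less 6.2 kcal/mol gives 10.8 kcal/mol; the value computed at ωB97M-V/def2-TZVP is 10.7 kcal/mol, a gap of 0.1 kcal/mol, inside the margin.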